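How high is the barrier for this step, and how long are the two changing bonds at its transition state: `c1(C)c(C(=O)N2CCC(CC2)(C)N2CCC(CC2)N2[C@@H](CN(C3CCCCC3)C2=O)c2ccccc2)c(C)n[c:8]([Cl:3])c1.c1cn[n-:2]c1>>C1(C)(N2CCC(CC2)N2[C@H](c3ccccc3)CN(C2=O)C2CCCCC2)CCN(C(c2c(c[c:8](-[n:2]3cccn3)nc2C)C)=O)CC1.[Cl-:3]`?

The forecaster thought that the ring nitrogen beside C8 could take up negative charge as the pyrazolide adds, and that this would be the main activation. The forecaster reasoned that the amide carbonyl could help further, but that the two flanking methyl groups would twist it out of the ring plane. The forecaster judged that those methyl groups would also donate a little electron density, so that the substrate would be only moderately electrophilic. The pyrazolide should be a moderate nucleophile because its charge would be delocalized. The forecaster expected the gas phase to favour attack by the anion. The anion would be bound to the large substrate, and it would have to give up some of that binding to reach C8, which should raise the barrier. The forecaster reasoned that the ring would lose aromatic character at the saddle point, and that charge spreading onto the ring nitrogen would offset that cost. The forecaster inferred its barrier from this balance.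

For the geometry, the forecaster expected chloride to be a good leaving group in the gas phase and the ring to be not strongly activated. The forecaster pictured a single transition state of adduct-like character. There the new C8-N2 bond would be well formed but long, and C8-Cl3 would be stretched moderately with C8 puckering out of the ring plane.

Now to the calculation.

The step is an attack by an anionic nucleophile on an aromatic carbon that bears a halogen.

The source of energies and geometries is OrbMol v2 (a neural network potential).

The scale is gas-phase free energy (298 K, 1 atm, low modes after Grimme), from the complex of the two partners.

What does the attack on C8 cost? The calculation finds a 24.0 kcal/mol barrier. The blind guess of 18.0 kcal/mol for the barrier was 6.0 kcal/mol too low. The step as a whole carries a -21.0 kcal/mol reaction energy, between the minima at either end, the products lying together as one complex. Just one starting conformer and arrangement of the partners was followed.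

Next come the two bonds. C8-N2 forms and C8-Cl3 breaks. GFN2-xTB gave charges and Wiberg bond orders.

The reference for the new bond is C8-N2 at 1.42 Å at the end of the path. The computed saddle point shows a C8-N2 distance of 1.89 Å at the saddle point, with a bond order of 0.44 for C8-N2. The guess of 1.90 Å for C8-N2 proved 0.01 Å too long.

For the bond that breaks, the reference is C8-Cl3 at 1.75 Å at the path's start. Beside it, the optimised saddle point has a C8-Cl3 distance of 1.80 Å at the saddle, with a bond order of 0.88 for C8-Cl3. The forecast of 2.10 Å for C8-Cl3 came out 0.30 Å too long. The potential stands in for ωB97M-V with def2-TZVPD. A shift fitted to DFT on steps of this kind lowered the energy of the saddle point by three tenths of a kcal/mol.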